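Start from what is on the page: `CS[C:8](=[S:6])[O:9][CH2:3][C@H:4](F)C=O>>CS[C:8]([SH:6])=[O:9].O=C[C:4](F)=[CH2:3]`. The forecaster pictured S6 reaching over to collect H4 from C4 as C3-O9 let go. It pictured a ring of six atoms running through S6, C8, O9, C3, C4 and H4. What would set the height of the climb? The forecaster reasoned that the aldehyde group on C4 would make H4 rather acidic. It reasoned that negative character developing on C4 should spread into the carbonyl. The fluorine on C4 should add an inductive pull on the same hydrogen. The barrier should therefore come out below that of a plain alkyl analogue lacking the aldehyde. And how far would each bond have moved at the top of the climb? The forecaster judged that primary C3 would offer no stabilization of positive character. C3-O9 should therefore be stretched at the transition state and should stay unbroken. H4 should stand roughly between C4 and S6. The transition state as a whole was expected to sit near the middle of the path.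

Before any number, what does the drawing itself demand? H4-S6 forms, while H4-C4 and C3-O9 break. C4-C3 rises to a double bond, O9-C8 rises to a double bond and C8-S6 drops to a single bond. The two fragments are `CS[C:8](=[O:9])[SH:6]`, which keeps S6 and H4, and `[CH2:3]=[C:4](F)C=O`, which keeps C4 and C3.

The step drawn here, read from left to right, is a Chugaev elimination.

What has to be known of H4-C4? Its starting value and its value at the top. The path runs from H4-C4 measuring 1.11 Å at the reactant end of the path to H4-C4 measuring 1.39 Å at the transition state. The forecast of 1.38 Å for H4-C4 proved 0.01 Å too short, which counts as a hit. And the sulfur side of the transfer? The calculation places H4-S6 measuring 1.63 Å beside H4-S6 measuring 1.36 Å at the product end of the path. What of the carbon-oxygen bond? Its computed span runs from C3-O9 measuring 1.43 Å at the reactant end of the path to C3-O9 measuring 1.90 Å at the transition state. The forecast of 1.95 Å for C3-O9 proved 0.05 Å too long, which counts as a hit.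

A second measure is needed beside the distances. Charges are IAO charges and bond orders are Wiberg bond orders in the IAO basis, at B3LYP-D3(BJ)/def2-SVP. How far has each bond come? The optimised structure carries H4-S6 with a bond order of 0.49 at the transition state, H4-C4 with a bond order of 0.40 and C3-O9 with a bond order of 0.44. The bonds O9-C8 and C8-S6 belong to the same question: the same structure has O9-C8 with a bond order of 1.48 and C8-S6 with a bond order of 1.28. Charge is one more thing to check at O9 and S6. For oxygen the path has O9 with a charge of -0.29 e at the reactant end of the path and O9 with a charge of -0.37 e at the transition state. For sulfur it has S6 with a charge of -0.20 e at the reactant end of the path and S6 with a charge of -0.11 e at the transition state. Is the change spread evenly over the bonds? On average the three forming and breaking bonds stand at 54% of their change in bond order, with a synchronicity of 0.99 at the transition state. At the transition state, H4-C4 and C3-O9 are about equally far along. Do they move as one along the path? Along the path the bonds change in one stage, and along the path C3-O9 and H4-S6 change together. As for the place of the transition state on the path, the blind forecast that the transition state would be central holds: the transition state is central.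

Only the energy remains to be asked about. How high is the climb, and what separates the two sides? What follows is electronic energy at ωB97M-V/def2-TZVP on geometries from B3LYP-D3(BJ)/def2-SVP in the gas phase, with each barrier counted from the reactant at its lowest located minimum, wherever nothing else is named. Between the two sides lies an 8.8 kcal/mol reaction energy in electronic energy between the separate, relaxed molecules of the two sides at ωB97M-V/def2-TZVP//B3LYP-D3(BJ)/def2-SVP in the gas phase. Does the surrounding medium move the barrier? Going from the gas phase to the SMD (solvation model based on density) continuum model of acetonitrile at B3LYP-D3(BJ)/def2-SVP, in electronic energy, moves the barrier, counted from the reactant at its lowest located minimum, by 0.2 kcal/mol: the two values count as about the same. What remains is the barrier itself, read across the methods. One set of structures, the saddle point and the minima on both sides as optimised at B3LYP-D3(BJ)/def2-SVP, gives a barrier in electronic energy above the reactant at its lowest located minimum in the gas phase of 37.9 kcal/mol at B3LYP-D3(BJ)/def2-SVP, 48.4 kcal/mol at M06-2X/6-31G(d), 39.8 kcal/mol at PBE0-D3(BJ)/def2-SVP, 38.5 kcal/mol at PBE0-D3(BJ)/def2-TZVP and 44.4 kcal/mol at ωB97M-V/def2-TZVP. The blind forecast of 33.0 kcal/mol for the barrier in electronic energy above the reactant at its lowest located minimum at ωB97M-V/def2-TZVP//B3LYP-D3(BJ)/def2-SVP in the gas phase proved 11.4 kcal/mol too low.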